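For the step `N#Cc1cccc([N:8]=[N+:6]=[N-:5])c1.C[C:9](C)=[CH:7][N+](=O)[O-]>>C[C:9]1(C)[N:8](c2cccc(C#N)c2)[N:6]=[N:5][C@@H:7]1[N+](=O)[O-]`, how high is the barrier, and how far does that number differ from one level of theory to the next on one set of geometries?

The cyano group stands on the aryl ring, meta to the azide nitrogen N8, which is the ring's link to the azide chain. N6 is the central azide nitrogen and N5 the terminal one. On the alkene, C9 bears two methyl groups, while C7 bears one hydrogen and the nitro group. N8-C9 forms, N5-C7 forms, and C9-C7 and N8-N6 each drop to a single bond. The product holds a five-membered ring of C9, N8, N6, N5 and C7.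

As drawn, from left to right, this step is a 1,3-dipolar cycloaddition of an azide to an alkene.

The saddle point and the minima on both sides were optimised at B3LYP-D3(BJ)/def2-SVP, and each other level here is a single point on those geometries. How high does the saddle point stand at the geometry's own level? What does each other level give for the barrier and the reaction energy?

The setting, unless another is named: electronic energy, B3LYP-D3(BJ)/def2-SVP, the gas phase, with a barrier measured from the separated molecules.

In the calculation the step has a 13.5 kcal/mol barrier at B3LYP-D3(BJ)/def2-SVP in the gas phase, in electronic energy, above the separated molecules. The two ends of the step, as computed, come to a -22.7 kcal/mol reaction energy at B3LYP-D3(BJ)/def2-SVP in the gas phase, in electronic energy, between the separate, relaxed molecules of the two sides.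

The first single point yields a 22.5 kcal/mol barrier at B3LYP/6-31G(d)//B3LYP-D3(BJ)/def2-SVP in the gas phase, in electronic energy, above the separated molecules. Its value for the two ends is a -13.5 kcal/mol reaction energy at B3LYP/6-31G(d)//B3LYP-D3(BJ)/def2-SVP in the gas phase, in electronic energy, between the separate, relaxed molecules of the two sides. From B3LYP-D3(BJ)/def2-SVP to B3LYP/6-31G(d)//B3LYP-D3(BJ)/def2-SVP the barrier, counted from the separated molecules, rises by 9.0 kcal/mol; both barriers are in electronic energy in the gas phase.

Keeping that basis set, the next single point brings a 12.0 kcal/mol barrier at B3LYP-D3(BJ)/6-31G(d)//B3LYP-D3(BJ)/def2-SVP in the gas phase, in electronic energy, above the separated molecules. Beside it stands a -23.5 kcal/mol reaction energy at B3LYP-D3(BJ)/6-31G(d)//B3LYP-D3(BJ)/def2-SVP in the gas phase, in electronic energy, between the separate, relaxed molecules of the two sides. From B3LYP-D3(BJ)/def2-SVP to B3LYP-D3(BJ)/6-31G(d)//B3LYP-D3(BJ)/def2-SVP the barrier, counted from the separated molecules, falls by 1.5 kcal/mol; both barriers are in electronic energy in the gas phase.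

A new functional on that same basis set brings a 16.3 kcal/mol barrier at M06-2X/6-31G(d)//B3LYP-D3(BJ)/def2-SVP in the gas phase, in electronic energy, above the separated molecules. The two ends then come to a -29.3 kcal/mol reaction energy at M06-2X/6-31G(d)//B3LYP-D3(BJ)/def2-SVP in the gas phase, in electronic energy, between the separate, relaxed molecules of the two sides. From B3LYP-D3(BJ)/def2-SVP to M06-2X/6-31G(d)//B3LYP-D3(BJ)/def2-SVP the barrier, counted from the separated molecules, rises by 2.8 kcal/mol; both barriers are in electronic energy in the gas phase.

That functional on the next basis set brings a 17.3 kcal/mol barrier at M06-2X/6-311+G(d,p)//B3LYP-D3(BJ)/def2-SVP in the gas phase, in electronic energy, above the separated molecules. With it comes a -26.9 kcal/mol reaction energy at M06-2X/6-311+G(d,p)//B3LYP-D3(BJ)/def2-SVP in the gas phase, in electronic energy, between the separate, relaxed molecules of the two sides. From B3LYP-D3(BJ)/def2-SVP to M06-2X/6-311+G(d,p)//B3LYP-D3(BJ)/def2-SVP the barrier, counted from the separated molecules, rises by 3.8 kcal/mol; both barriers are in electronic energy in the gas phase.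

The final single point yields a 17.1 kcal/mol barrier at PBE0-D3(BJ)/def2-TZVP//B3LYP-D3(BJ)/def2-SVP in the gas phase, in electronic energy, above the separated molecules. Its counterpart for the two ends is a -24.7 kcal/mol reaction energy at PBE0-D3(BJ)/def2-TZVP//B3LYP-D3(BJ)/def2-SVP in the gas phase, in electronic energy, between the separate, relaxed molecules of the two sides. From B3LYP-D3(BJ)/def2-SVP to PBE0-D3(BJ)/def2-TZVP//B3LYP-D3(BJ)/def2-SVP the barrier, counted from the separated molecules, rises by 3.6 kcal/mol; both barriers are in electronic energy in the gas phase.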